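`[H]/N=[CH:4]/[CH:2](C[C:3](C)=[O:9])[NH2:7]`

A: Start with the bonds. C3-C4 forms and O9-H7 forms, while C2-C4 breaks and N7-H7 breaks. The reactant is `[H]/N=[CH:4]/[CH:2](C[C:3](C)=[O:9])[NH2:7]` and the product is `[H]/N=[CH:4]/[C:3](C)(C/[CH:2]=[N:7]/[H])[OH:9]`.

B: Read that off the drawing for me. Which group travels?

A: The imine carbon C4 stands on C2, beside the amino nitrogen N7. It passes to the ketone carbon C3. In the same step H7 goes from N7 to the carbonyl oxygen O9.

B: And the two bonds that stay but change character?

A: C2-N7 rises to a double bond, giving a new imine. C3-O9 drops to a single bond, so the ketone ends as a tertiary alcohol bearing C4.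

B: What does the saddle point look like?

A: At the saddle point the reacting atoms form a ring of six atoms. The geometry was found at B3LYP-D3(BJ)/def2-SVP, and so were the minima on both sides.

B: Four bonds are exchanged and two others change order. How high is the barrier, and how far does its value depend on the level named with it?

A: A convention comes ahead of any energy: what follows is electronic energy at B3LYP-D3(BJ)/def2-SVP in the gas phase wherever nothing else is named, with each barrier counted from the minimum at the reactant end of the path.

B: Good. Every other level is then a single point on those optimised structures?

A: Yes. Take the levels by name, the geometry's own level, then its counterpart without the dispersion term, then the two with the triple-zeta basis.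

B: Go on with the barriers.

A: For this shift of C4 and H7, on the geometries optimised at B3LYP-D3(BJ)/def2-SVP, the saddle point's and those of the minima on both sides, the barrier in electronic energy above the minimum at the reactant end of the path in the gas phase comes to 62.0 kcal/mol at B3LYP-D3(BJ)/def2-SVP, 63.0 kcal/mol at B3LYP/def2-SVP, 66.2 kcal/mol at M06-2X/def2-TZVP and 66.4 kcal/mol at ωB97M-V/def2-TZVP.

B: Now the reaction energies, kept apart from the barriers. Where does the hydroxy imine lie relative to the amino ketone?

A: The geometry's own level yields a reaction energy in electronic energy between the minima at the two ends of the path at B3LYP-D3(BJ)/def2-SVP in the gas phase that comes to 8.0 kcal/mol.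

B: And its counterpart?

A: There the calculation finds a reaction energy in electronic energy between the minima at the two ends of the path at B3LYP/def2-SVP//B3LYP-D3(BJ)/def2-SVP in the gas phase that comes to 8.5 kcal/mol.

B: The remaining two?

A: One single point returns a reaction energy in electronic energy between the minima at the two ends of the path at M06-2X/def2-TZVP//B3LYP-D3(BJ)/def2-SVP in the gas phase that comes to 6.6 kcal/mol. The other returns a reaction energy in electronic energy between the minima at the two ends of the path at ωB97M-V/def2-TZVP//B3LYP-D3(BJ)/def2-SVP in the gas phase that comes to 7.3 kcal/mol.

B: Back to the barrier, then. What are the shifts against the geometry's own level, in the same order?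

A: For the one, set against B3LYP-D3(BJ)/def2-SVP, M06-2X/def2-TZVP//B3LYP-D3(BJ)/def2-SVP raises the barrier, counted from the minimum at the reactant end of the path, by 4.2 kcal/mol, both in electronic energy in the gas phase.

B: And for the other?

A: Here, set against B3LYP-D3(BJ)/def2-SVP, ωB97M-V/def2-TZVP//B3LYP-D3(BJ)/def2-SVP raises the barrier, counted from the minimum at the reactant end of the path, by 4.5 kcal/mol, both in electronic energy in the gas phase.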